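Notes for my own later use, one step only. The reaction as drawn: `COC(=O)[C:1](C#N)=[N+:2]=[N-:8].CC/[CH:3]=[N:4]/C>>CC[C@H:3]1[C@:1](C#N)(C(=O)OC)[N:2]=[N:8][N:4]1C`. C1 carries a methyl ester group and a cyano group, and it sits at the end of the chain C1, N2, N8. C3 carries an ethyl group and one hydrogen. N4 carries a methyl group, and C3 and N4 share a double bond. As drawn, from left to right, this step is a 1,3-dipolar cycloaddition of a diazo compound to an imine. Partner A is `COC(=O)[C:1](C#N)=[N+:2]=[N-:8]`, which bears C1, N2 and N8, and partner B is `CC/[CH:3]=[N:4]/C`, which bears C3 and N4.

Reading the product against the start: C1-C3 forms and N8-N4 forms, and these two new bonds close a five-membered ring of C1, C3, N4, N8 and N2. C1-N2 drops to a single bond, and C3-N4 drops to a single bond. The link between N2 and N8 is drawn double on both sides. Both ring carbons are drawn as stereocentres in the product.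

Open questions for this step. Does the ring close in a single passage, or does an intermediate stand between the two ends? How far has each new bond come at the saddle point? Which pair of frontier orbitals stands closer? What does it cost to bend each partner into shape? How high is the climb, and where does the step end?

Geometry comes next. The optimised saddle point, with a single imaginary frequency of 434i cm-1, has C1-C3 at 2.12 Å and N8-N4 at 1.93 Å at the transition state. The product end of the path has C1-C3 at 1.56 Å at the product end of the path and N8-N4 at 1.34 Å.

Now the bonding at the saddle point. The bond orders are of Wiberg's kind, in the IAO basis, at B3LYP-D3(BJ)/def2-SVP. The two new links stand at a C1-C3 bond order of 0.43 at the transition state and an N8-N4 bond order of 0.48. The three existing bonds among the reacting atoms show a C1-N2 bond order of 1.05, a C3-N4 bond order of 1.43 and an N2-N8 bond order of 2.28. On average the two forming bonds stand at 42% of their change in bond order. The structure has a synchronicity of 0.94 at the transition state. This is a central transition state, and the path has a single stage.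

On the frontier orbitals, the gap from the HOMO of partner A to the LUMO of partner B at B3LYP-D3(BJ)/def2-SVP, 7.5 eV, is larger than the gap from the HOMO of partner B to the LUMO of partner A at B3LYP-D3(BJ)/def2-SVP, 3.8 eV.

Time for energies. Unless the sentence names something else, read every energy as electronic energy at ωB97M-V/def2-TZVP on geometries from B3LYP-D3(BJ)/def2-SVP in the gas phase and every barrier as measured from the complex of the two partners. The calculation gives a barrier that comes to 32.4 kcal/mol in electronic energy above the complex of the two partners at ωB97M-V/def2-TZVP//B3LYP-D3(BJ)/def2-SVP in the gas phase.

Bending each partner into shape is the next item: the electronic distortion energy of partner A at B3LYP-D3(BJ)/def2-SVP in the gas phase, 33.9 kcal/mol, is larger than that of partner B, 12.9 kcal/mol. Once bent, the two partners meet with an electronic interaction energy of -24.4 kcal/mol between the two distorted partners at the transition state at B3LYP-D3(BJ)/def2-SVP in the gas phase.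

The step closes with a reaction energy that comes to -9.8 kcal/mol in electronic energy between the minima at the two ends of the path at ωB97M-V/def2-TZVP//B3LYP-D3(BJ)/def2-SVP in the gas phase.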